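Bonds to make and break, read off `FC(F)(F)/[C:5]([CH:7]=[CH2:6])=[CH:2]\CCC/[CH:1]=[CH:9]/C(F)(F)F>>FC(F)(F)[C:5]1=[CH:7][CH2:6][C@H:9](C(F)(F)F)[C@H:1]2CCC[C@@H:2]12`: C6-C9 and C2-C1 form, and no bond breaks outright. Everything else is a change of order. C6-C7 drops to a single bond, C5-C2 drops to a single bond, C9-C1 drops to a single bond, and C7-C5 rises to a double bond.

Note to self, walk along the chain. At one end sits the diene: C6 is a methylene end, C7 carries one hydrogen, C5 carries a trifluoromethyl group, and C2 carries one hydrogen and the tether. The tether is three methylene groups running from C2 to C1. At the other end sits the alkene, the double bond between C1 and C9, and C9 carries a further trifluoromethyl group. So the two ends of the diene, C6 and C2, are the atoms that meet C9 and C1.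

Now the rings. C2 and C1 are already linked through the tether, so C2-C1 closes a five-membered ring made of those two carbons and the three methylene groups. C6-C9 closes the six-membered ring of C5, C7, C6, C9, C1 and C2. The two rings share the new C2-C1 bond. Bookkeeping: these atoms hold three double bonds in the reactant and one in the product, the one between C5 and C7, and the two lost ones reappear as the two new single bonds. No bond of either trifluoromethyl group changes, and the tether stays as drawn. Three stereocentres appear in the product, at C9, C1 and C2.

The calculation treats all this as a single step, through a transition state of cis shape. How high is the barrier of that step?

Each number in a solvent rests on single points at the gas-phase geometries, in electronic energy at B3LYP-D3(BJ)/def2-SVP, and is set against the gas phase; the barrier is counted from the minimum at the reactant end of the path; up to 0.5 kcal/mol counts as about the same.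

The calculation gives the step a barrier of 19.4 kcal/mol in the gas phase.

The conductor-like model raises the barrier by 0.6 kcal/mol in acetonitrile and raises it by 0.3 kcal/mol in toluene: the second counts as about the same as in the gas phase.

SMD raises the barrier by 0.8 kcal/mol in acetonitrile and raises it by 0.4 kcal/mol in toluene: the second counts as about the same as in the gas phase.

For each solvent the two continuum models, the conductor-like one and SMD, give barriers within 0.5 kcal/mol of each other.

By charge is meant the IAO charge.

The labelled atoms are C1 and C9 of the alkene and C2, C5, C7 and C6 of the diene, and at them C6-C9 and C2-C1 form, C7-C5 rises to a double bond, and C6-C7, C5-C2 and C9-C1 drop to single bonds.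

Signs aside, the labelled atoms bear about as much charge at the transition state as at the reactant end of the path.

Take 100 steps computed alike whose labelled atoms bear about as much charge, signs aside, at the transition state: acetonitrile in the conductor-like model lowers the barrier in 47 of them, leaves it about the same in 35 and raises it in 18; this step is among the 18 with the higher barrier; in SMD acetonitrile raises this step's barrier.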